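In `C/[C:9]([CH:1]=[O:8])=[C:6](/C)N>>C[C:9]1=[CH:1][O:8][C:6]1(C)N`, C6 carries a methyl group and an amino group, and its double-bond partner C9 carries a methyl group and the formyl group, whose carbon is C1 and whose oxygen is O8. The class of this step gathers steps that start from one molecule, drawn from a public data set and recomputed at one level, in each of which, as here, a carbon-oxygen bond forms, a carbon-carbon single bond becomes a double bond, a carbon-carbon double bond becomes a single bond and a carbon-oxygen double bond becomes a single bond. Of a structure only the changing bonds, and which of them have an atom in common, decide on membership; 8 non-hydrogen atoms is the largest member's size. The reactant is a single open-chain molecule, an unsaturated aldehyde in which C6 and C9 share the carbon-carbon double bond and C9 is joined directly to the carbonyl carbon C1. The reacting atoms make up a chain running C6, C9, C1, O8, with the amino-bearing carbon at one end and the carbonyl oxygen at the other. O8 has no bond to C6 in the reactant, and the new bond C6-O8 joins the two ends of that chain. In the same step C6-C9 drops to a single bond, C9-C1 rises to a double bond, and C1-O8 drops to a single bond. At the saddle point the reacting atoms form a ring of four atoms. The product is a cyclic ether whose four-membered ring holds one oxygen and three carbons; C6 is now a saturated ring carbon bearing both the amino group and the ring oxygen, and the new carbon-carbon double bond lies within the ring. In this class one molecule passes through the saddle point; its barriers here are measured from the minimum at the reactant end of the path, at B3LYP-D3(BJ)/def2-SVP, gas phase, on that level's own geometries and harmonic frequencies. To the electronic barrier is added the change in zero-point energy, the energy that a molecule's vibrations keep even at absolute zero. This step's barrier is 37.5 kcal/mol in electronic energy and 37.3 kcal/mol with zero-point energy: a correction of -0.2 kcal/mol. Among 108 steps of this class the correction runs from -1.6 kcal/mol to -0.3 kcal/mol in four cases of five, with -0.9 kcal/mol as its median; the step told here lies over that range. To estimate a further step of this class, take 0.9 kcal/mol off its electronic barrier and expect to be within 0.7 kcal/mol, as for at least four in five counted steps. Here: 37.5 kcal/mol less 0.9 kcal/mol leaves 36.6 kcal/mol, against 37.3 kcal/mol computed: 0.7 kcal/mol apart, inside the margin; the margin is the longer of that range's two sides from the median, so a step beyond the end nearer the median can still lie inside it.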